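`[H]/[N:1]=[CH:4]/C[CH:3](O)[CH2:6][NH2:7]`

What has to be known first is which atoms take part. At the saddle point the reacting atoms form a ring of six: N1, C4, C3, C6, N7 and H7. The whole step is `[H]/[N:1]=[CH:4]/C[CH:3](O)[CH2:6][NH2:7]>>O[CH:3]1C[CH:4]1[NH2:1].[NH:7]=[CH2:6]`.

Read the reactant `[H]/[N:1]=[CH:4]/C[CH:3](O)[CH2:6][NH2:7]` along its chain. N1 is doubly bonded to C4, a methylene group links C4 to C3, C3 carries the hydroxyl group and C6, and C6 carries N7 with H7 on it. What must change to reach `[NH2:1][CH:4]1C[CH:3]1O` and `[CH2:6]=[NH:7]`? C3-C4 forms, and with the methylene carbon between these two atoms a three-membered ring closes. C3-C6 breaks, so the aminomethyl end leaves as a molecule of its own. N7-H7 breaks and N1-H7 forms, which hands the hydrogen from one nitrogen to the other. C6-N7 rises to a double bond, and C4-N1 drops to a single bond. Two bonds form and two break, all in the same step.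

How high is the barrier for such a reshuffle, and how does the number depend on the level that is asked? A figure means nothing until its convention is fixed: the level is B3LYP-D3(BJ)/def2-SVP in the gas phase and the energies are given in electronic energy, unless something else is named; a barrier is counted from the minimum at the reactant end of the path.

What does the geometry's own level say? The climb to the saddle point comes out as a barrier in electronic energy above the minimum at the reactant end of the path at B3LYP-D3(BJ)/def2-SVP in the gas phase that comes to 73.4 kcal/mol.

What is left when the same structures are evaluated with the dispersion term taken away? That single point yields a barrier in electronic energy above the minimum at the reactant end of the path at B3LYP/def2-SVP//B3LYP-D3(BJ)/def2-SVP in the gas phase that comes to 74.1 kcal/mol.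

And with the third level? Here the calculation finds a barrier in electronic energy above the minimum at the reactant end of the path at ωB97M-V/def2-TZVP//B3LYP-D3(BJ)/def2-SVP in the gas phase that comes to 82.3 kcal/mol.

A sceptic also asks where the path ends. At the geometry's own level the step has a 33.9 kcal/mol reaction energy in electronic energy between the minima at the two ends of the path at B3LYP-D3(BJ)/def2-SVP in the gas phase. The single points on the two end minima give a 31.3 kcal/mol reaction energy in electronic energy between the minima at the two ends of the path at B3LYP/def2-SVP//B3LYP-D3(BJ)/def2-SVP in the gas phase and then a 33.3 kcal/mol reaction energy in electronic energy between the minima at the two ends of the path at ωB97M-V/def2-TZVP//B3LYP-D3(BJ)/def2-SVP in the gas phase.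

Now the shifts of the barrier against the geometry's own level, in the same order. As for dispersion, at B3LYP-D3(BJ)/def2-SVP, in electronic energy, the D3(BJ) dispersion term moves the barrier, counted from the minimum at the reactant end of the path, by 0.7 kcal/mol, which counts as about the same. As for the third level, going from B3LYP-D3(BJ)/def2-SVP to ωB97M-V/def2-TZVP//B3LYP-D3(BJ)/def2-SVP, in electronic energy in the gas phase, raises the barrier, counted from the minimum at the reactant end of the path, by 8.9 kcal/mol.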